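The question is which bonds change in the step `C/[C:4](c1ccc(C#N)cc1)=[S+:3]\[O-:5].FC(F)(F)[C:2]#[CH:1]>>C[C@:4]1(c2ccc(C#N)cc2)[S:3][O:5][CH:1]=[C:2]1C(F)(F)F` and where its barrier stands in its class. C4, the carbon of the sulfine, carries a methyl group and a phenyl ring with a cyano group para to C4, and it is double-bonded to S3. S3 bears a formal positive charge and is singly bonded to O5, which bears a formal negative charge. In the alkyne, C2 carries the trifluoromethyl group and C1, the terminal carbon, carries one hydrogen. The step drawn here, read from left to right, is a 1,3-dipolar cycloaddition of a sulfine (a thiocarbonyl oxide) to an alkyne. This sulfine has two forms, and this step starts from the one with the larger group on carbon across from the oxygen; its barrier and reaction energy count from that form alone. C4-C2 is a new bond, joining the sulfine carbon to the substituted alkyne carbon. O5-C1 is a new bond too, joining the oxygen of the sulfine to the terminal alkyne carbon. C4-S3 drops to a single bond. C2-C1, a triple bond in the alkyne, is drawn as a double bond in the product. The product is a ring of five atoms, running C4, S3, O5, C1, C2 and back to C4. The formal charges on S3 and O5 are absent from its drawing. C4 holds four different substituents in the product and is drawn with a defined configuration. Nothing was optimised in a solvent model: the gas-phase geometries are kept, and the energy in such a model is computed on them as they are; all barriers rest on electronic energies from B3LYP-D3(BJ)/def2-SVP; each barrier stands above the separated molecules. For this step the calculation gives a barrier of 7.1 kcal/mol in the gas phase and of 10.5 kcal/mol in a conductor-like polarizable continuum model of acetonitrile: a change of +3.4 kcal/mol. With 695 steps of this class counted, the median shift of the barrier is +3.1 kcal/mol; eight of ten lie between +1.5 kcal/mol and +4.2 kcal/mol; this step belongs to those counted and lies within that span. If a further step of this class is in question, the barrier in the gas phase plus 3.1 kcal/mol serves as the estimate of the one in the conductor-like model of acetonitrile, the margin being 1.6 kcal/mol (so far does the span reach from its median); what the margin covers is the shift's spread among the counted steps, not a model's error; the margin of this class is larger than half of its median shift (1.6 kcal/mol against 3.1 kcal/mol): in eight of ten counted steps the barrier shifts the same way, by +1.5 kcal/mol at one end and +4.2 kcal/mol at the other. Taking this step as the case, 7.1 kcal/mol plus 3.1 kcal/mol is 10.2 kcal/mol; the barrier computed in the conductor-like model of acetonitrile is 10.5 kcal/mol; the gap, 0.3 kcal/mol, lies inside the margin; had nothing been added, 3.4 kcal/mol would lie between the two. A basis as small as def2-SVP describes oxidised sulfur poorly. With the geometries unchanged, a better level, ωB97M-V/def2-TZVP, gives this step a gas-phase barrier of 17.6 kcal/mol.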